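Question: for the step `CC/[CH:1]=[N+:3](/C)[CH2-:4].C1CC1[C:8]#[CH:9]>>CC[C@H:1]1[N:3](C)[CH2:4][C:8](C2CC2)=[CH:9]1`, how high is the barrier, how long are the two forming bonds at the transition state, and where on the path does that transition state stand?

The forecaster reasoned that the dipole on the left was very reactive because neither of its ends carried a stabilising acceptor. As drawn, from left to right, this step is a 1,3-dipolar cycloaddition of an azomethine ylide to an alkyne. Partner A is `[CH2-:4]/[N+:3](C)=[CH:1]\CC`, which bears C1, N3 and C4, and partner B is `[CH:9]#[C:8]C1CC1`, which bears C8 and C9. In partner A the nitrogen N3 bears a methyl group and a positive charge, C1 bears an ethyl group and one hydrogen, and C4 is a methylene end with the formal negative charge. In partner B the triple bond joins C8, which bears the cyclopropyl group, to C9, which bears a hydrogen. Two bonds form, C1-C9 and C4-C8, and the product holds a ring of five atoms, C1, N3, C4, C8 and C9, with a double bond between C8 and C9. C1-N3 drops to a single bond.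

The forecaster thought that partner B was unactivated, with a cyclopropyl group of little conjugating power. It concluded that the barrier should stay clear of zero because partner B was electron-neutral. The forecaster argued that the unsubstituted end C4 should lead slightly. C4-C8 would then be a little shorter than C1-C9, and both forming bonds would be long. The forecaster reasoned that the strong exothermicity of forming a neutral ring would push the transition state toward the reactant side, so it judged that state to be early.

Geometry comes first. The optimised saddle point has C1-C9 at 2.49 Å at the transition state, and the forecast of 2.32 Å for C1-C9 was 0.17 Å too short. On the other side of the forming ring lies C4-C8 at 2.53 Å, and the forecast of 2.24 Å for C4-C8 was 0.29 Å too short. The finished ring closes with C1-C9 at 1.51 Å at the product end of the path and C4-C8 at 1.51 Å.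

Now the height of the climb. For the energies, unless the sentence names something else, read every energy as electronic energy at ωB97M-V/def2-TZVP on geometries from B3LYP-D3(BJ)/def2-SVP in the gas phase and every barrier as measured from the complex of the two partners. With the saddle point and the minima on both sides kept as optimised at B3LYP-D3(BJ)/def2-SVP, the barrier in electronic energy above the complex of the two partners in the gas phase comes to 4.6 kcal/mol at B3LYP-D3(BJ)/def2-SVP, 6.0 kcal/mol at B3LYP-D3(BJ)/def2-TZVP, 6.0 kcal/mol at M06-2X/6-311+G(d,p), 3.3 kcal/mol at PBE0-D3(BJ)/def2-SVP and 5.9 kcal/mol at ωB97M-V/def2-TZVP. The blind forecast of 12.0 kcal/mol for the barrier in electronic energy above the complex of the two partners at ωB97M-V/def2-TZVP//B3LYP-D3(BJ)/def2-SVP in the gas phase was 6.1 kcal/mol too high. Reshaping the two partners has its price at the saddle point: the electronic distortion energy of partner A at B3LYP-D3(BJ)/def2-SVP in the gas phase, 6.6 kcal/mol, and that of partner B, 6.5 kcal/mol, are about the same. Against that price stands an electronic interaction energy of -12.9 kcal/mol between the two distorted partners at the transition state at B3LYP-D3(BJ)/def2-SVP in the gas phase. Across the whole step the calculation has a reaction energy of -81.7 kcal/mol in electronic energy between the minima at the two ends of the path at ωB97M-V/def2-TZVP//B3LYP-D3(BJ)/def2-SVP in the gas phase.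

It remains to ask where the saddle point stands on the path. The charges are IAO charges and the bond orders are of Wiberg's kind, in the IAO basis, at B3LYP-D3(BJ)/def2-SVP. The two new bonds reach a C1-C9 bond order of 0.21 at the transition state and a C4-C8 bond order of 0.20. Of the bonds already present in the partners, the saddle point retains a C1-N3 bond order of 1.33, a C4-N3 bond order of 1.33 and a C9-C8 bond order of 2.62. Electrons have begun to pass between the two molecules: partner A has given up 0.14 e of charge at the transition state, and partner B has taken up 0.14 e of charge at the transition state. Along the path the bonds change in one stage, and along the path C1-C9 and C4-C8 change together. The saddle point has a synchronicity of 0.98 at the transition state. C1-C9 and C4-C8 are about equally far along at the transition state. The two forming bonds have made 19% of their change in bond order on average at the transition state. The blind forecast that the transition state would be early holds: this is an early transition state.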